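`CC[N+:6](=[CH2:3])[O-:2].C[C:9]([N+](=O)[O-])=[CH2:1]`

Both reactions join a nitrone to the same alkene, `[CH2:1]=[C:9](C)[N+](=O)[O-]`. On that alkene C9 carries a methyl group and a nitro group, and C1 is a bare methylene end. On the nitrone, N6 carries O2 and the methylene carbon C3. The third group on N6 is the one that varies: ethyl in `[CH2:3]=[N+:6]([O-:2])CC`, (methoxycarbonyl)methyl in `C=[N+]([O-])CC(=O)OC`.

Where does the change sit relative to the reacting atoms? Two bonds form, C3-C9 and O2-C1, and they link N6, C3, C9, C1 and O2 into one ring. The varied group stands on N6, directly next to C3 and O2, the two nitrone atoms that take up the new bonds. In the second member the ester group is joined to N6 through one methylene.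

What should this change do to the barrier? An ethyl group on N6 was expected to enrich the nitrone and help its attack on the electron-poor alkene. The forecaster reasoned that the ester group would pull electron density through the methylene and make the nitrone a poorer donor. The forecaster judged that the saturated carbon would temper this pull. It expected mild repulsion between the ester carbonyl and the nitro group to add to the penalty. The forecaster concluded that the ethyl member should have the lower barrier and put a figure on the gap.

Energies are given in electronic energy at ωB97M-V/def2-TZVP//B3LYP-D3(BJ)/def2-SVP in the gas phase, unless something else is named, and a barrier is counted from the separated molecules. On the order of the two members, the blind forecast that the ethyl member would have the lower barrier does not hold: the barrier in electronic energy above the separated molecules at ωB97M-V/def2-TZVP//B3LYP-D3(BJ)/def2-SVP in the gas phase for the ethyl member, 6.0 kcal/mol, is higher than that for the (methoxycarbonyl)methyl member, 4.7 kcal/mol. The blind forecast of 1.5 kcal/mol for the gap by which the ethyl member would lie below the other, both barriers taken in electronic energy above the separated molecules at ωB97M-V/def2-TZVP//B3LYP-D3(BJ)/def2-SVP in the gas phase, came out 2.8 kcal/mol too large. The barrier in electronic energy above the separated molecules at ωB97M-V/def2-TZVP//B3LYP-D3(BJ)/def2-SVP in the gas phase of the (methoxycarbonyl)methyl member lies 1.3 kcal/mol below that of the ethyl member.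

What does each transition state look like? Each is endo, with a ring of five reacting atoms. By bond order is meant the Wiberg bond order in the IAO basis, at B3LYP-D3(BJ)/def2-SVP. How far have C3-C9 and O2-C1 come in each member, and how evenly do they change? The two members are about the same in the mean share of their change in bond order that the two forming bonds have made, the share of its change in bond order that C3-C9 has made, the share of its change in bond order that O2-C1 has made and the synchronicity, all at the transition state.

Where on the path does each saddle point stand? The transition state is central in both members.

Where does the step end? The drawn products, `CCN1C[C@@](C)([N+](=O)[O-])CO1` and `COC(=O)CN1C[C@](C)([N+](=O)[O-])CO1`, each hold a ring of five atoms. For the step as a whole, the reaction energy in electronic energy between the separate, relaxed molecules of the two sides at ωB97M-V/def2-TZVP//B3LYP-D3(BJ)/def2-SVP in the gas phase for the (methoxycarbonyl)methyl member, -37.9 kcal/mol, is lower than that for the ethyl member, -33.6 kcal/mol.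

What do the barriers look like with the method that supplied the geometries? Taken with that method, the barrier in electronic energy above the separated molecules at B3LYP-D3(BJ)/def2-SVP in the gas phase for the (methoxycarbonyl)methyl member, -1.8 kcal/mol, is lower than that for the ethyl member, 0.7 kcal/mol.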